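Same on both sides of this step: every bond, the fused benzothiazole, the difluorophenyl ring hanging off it, and the urea link that joins the benzothiazole to the saturated ring. Here's the molecule, a fluoropiperidine urea: `Fc1ccc(-c2nc3cc(N[C:4]([N:5]4[CH2:3][CH2:2][CH:8]([F:1])[CH2:7][CH2:9]4)=[O:6])ccc3s2)cc1F`. What happens here is a piperidine ring passing out of its chair. The ring in question runs C3-C2-C8-C7-C9-N5 and closes through the bond from N5 back to C3. C8 sits opposite N5 and carries F1, the only substituent on the ring carbons. C2, C3, C7 and C9 are plain methylene carbons. N5 carries the carbonyl carbon C4, with O6 double-bonded to it and an amine nitrogen on its other side, leading out to the aromatic part. The fluorines on the phenyl ring sit on adjacent carbons at the far end of the molecule, well away from the moving ring. The source of geometries and energies is OrbMol v2 (a neural network potential).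

Now for what the drawing leaves open. Does F1 stand axial or equatorial to begin with? What shape does the ring reach at the end of the step? Does the total pucker at the top stay at its chair value or head toward the end value? Does the urea stay flat about C4-N5 while the ring folds? How far up is the saddle, and where does the second minimum land?

Start with the fluorine. In the chair, F1 on C8 is axial. Across the whole step, a chair stands at the start and a boat-like form at the end. At the top the total pucker of the ring comes to 0.55 Å; it is 0.54 Å in the chair and 0.71 Å in the boat-like form. On the urea side, the twist about C4-N5 (zero when flat) measures about 5° at the top. The potential imitates ωB97M-V in def2-TZVPD. Those are the geometries, and the energies come next, read along the same path. Values are gas-phase electronic energy, counted from the starting minimum. The path passes over a saddle point 6.3 kcal/mol above the start. The path started from a single starting conformer. The second minimum sits 3.2 kcal/mol above the first. The boat-like form sits behind a return barrier of 3.1 kcal/mol. A caution on the starting shape itself: a chair with an axial group need not be the lower of the ring's two chairs. Other ways out of this chair, and the other chair, were not computed.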